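The forecaster could see the two structures, the bonds that change, the level and the medium, and it saw no number of the calculation. A careful reader should begin from the same position and ask what can be read off the drawing before asking what cannot. The step as drawn is `CO[c:1]1o[cH:2][cH:4][cH:5]1.Fc1c(F)c(F)c(C[CH:6]=[O:3])c(F)c1F>>CO[C@@:1]12O[C@@H:2]([CH:4]=[CH:5]1)[O:3][C@H:6]2Cc1c(F)c(F)c(F)c(F)c1F`.

As drawn, from left to right, this step is a hetero-Diels-Alder reaction of a diene with a heterodienophile.

Partner A is `CO[c:1]1[cH:5][cH:4][cH:2]o1`, which bears C1, C2, C4 and C5, and partner B is `[O:3]=[CH:6]Cc1c(F)c(F)c(F)c(F)c1F`, which bears O3 and C6.

What does the drawing settle? Partner A is a five-membered ring with one oxygen, and that oxygen links C1 to C2. C1 also carries a methoxy group. Partner B is an aldehyde, with C6 joined to O3, and a methylene group connects C6 to a pentafluorophenyl ring. C1-C6 and C2-O3 are the two new bonds. C1-C5, C4-C2 and C6-O3 drop to single bonds, and C5-C4 rises to a double bond. The ring oxygen ends up as a bridge between C1 and C2.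

What does the drawing leave open? Three things have to be known: how high the barrier stands, how long the two forming distances are at the saddle point, and where that saddle point lies between the two ends of the path.

The forecaster reasoned that partner A would give up the special stabilisation of its ring. It judged that the methoxy group and the ring oxygen should make the diene electron-rich, and that the carbonyl should be electron-poor. The forecaster concluded that the barrier should be shaped by both effects. For the geometry, the forecaster expected C1-C6 to stay the longer distance at the saddle point, since C1 would carry two oxygens. It reasoned that a carbon-oxygen bond should be shorter by nature than a carbon-carbon bond, and that C2-O3 should therefore have the shorter distance. The forecaster judged that charge separation should find stabilisation in either direction, and that the transition state should lie roughly midway between reactants and product.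

Now to the calculation, and to the endo saddle point, where the reacting atoms form a ring of six atoms. What does the carbon-carbon distance come to there? The optimised structure has C1-C6 measuring 1.92 Å at the transition state. The forecast of 2.25 Å for C1-C6 came out 0.33 Å too long.

And the carbon-oxygen distance? The same structure has C2-O3 measuring 2.00 Å. The forecast of 2.02 Å for C2-O3 came out 0.02 Å too long, which counts as a hit.

A distance needs a scale to be read against. The end of the path supplies one, with C1-C6 measuring 1.58 Å at the product end of the path and C2-O3 measuring 1.45 Å.

Two lengths of different kinds of bond still leave open how much bonding is present. By bond order is meant the Wiberg bond order in the IAO basis, by charge the IAO charge, at B3LYP-D3(BJ)/def2-SVP. The calculation shows a bond order of 0.54 for C1-C6 at the transition state and a bond order of 0.37 for C2-O3. C1-C6 has covered 60% of the way to its product bond order, and C2-O3 has covered 42% of the way to its product bond order. The two forming bonds have made 51% of their change in bond order on average.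

Where, then, does the transition state stand on the path? The blind forecast that the transition state would be central holds: the saddle point is central. The path has a single stage.

The bonds that change inside the partners deserve a check as well. The ring of partner A shows a bond order of 1.61 for C5-C4 at the transition state, a bond order of 1.16 for C1-C5 and a bond order of 1.25 for C4-C2. The carbonyl of partner B shows a bond order of 1.35 for C6-O3.

What remains is the cost, and a cost means nothing until its terms are fixed. The setting, unless another is named: electronic energy with zero-point energy, ωB97M-V/def2-TZVP//B3LYP-D3(BJ)/def2-SVP, the gas phase, with a barrier measured from the separated molecules.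

How much is paid to deform the two molecules, and how much comes back once they meet? The 30.8 kcal/mol of electronic energy to distort partner A, the 21.3 kcal/mol of electronic energy to distort partner B and the electronic interaction energy of -33.3 kcal/mol between them add up to the barrier of 18.8 kcal/mol in electronic energy above the separated molecules at B3LYP-D3(BJ)/def2-SVP in the gas phase. Which partner pays the greater part? The electronic distortion energy of partner A at B3LYP-D3(BJ)/def2-SVP in the gas phase, 30.8 kcal/mol, is larger than that of partner B, 21.3 kcal/mol.

What does the step return by its end? The balance of the two sides is a reaction energy that comes to -0.3 kcal/mol between the separate, relaxed molecules of the two sides, in electronic energy with zero-point energy at ωB97M-V/def2-TZVP//B3LYP-D3(BJ)/def2-SVP in the gas phase.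

Does the climb depend on the surrounding medium? Two continuum models offer a test. Going from the gas phase to the SMD (solvation model based on density) continuum model of toluene at B3LYP-D3(BJ)/def2-SVP, in electronic energy, raises the barrier, counted from the separated molecules, by 1.7 kcal/mol. Going from the gas phase to the SMD (solvation model based on density) continuum model of acetonitrile at B3LYP-D3(BJ)/def2-SVP, in electronic energy, raises the barrier, counted from the separated molecules, by 2.7 kcal/mol.

One question is left: how much does the height depend on the method used for the energy, with the structures held fixed? With the saddle point and the minima on both sides kept as optimised at B3LYP-D3(BJ)/def2-SVP, the barrier in electronic energy with zero-point energy above the separated molecules in the gas phase comes to 20.6 kcal/mol at B3LYP-D3(BJ)/def2-SVP, 29.4 kcal/mol at B3LYP/6-31G(d), 18.6 kcal/mol at B3LYP-D3(BJ)/6-31G(d), 27.6 kcal/mol at ωB97X-D/def2-TZVP and 24.4 kcal/mol at ωB97M-V/def2-TZVP. The blind forecast of 23.0 kcal/mol for the barrier in electronic energy with zero-point energy above the separated molecules at ωB97M-V/def2-TZVP//B3LYP-D3(BJ)/def2-SVP in the gas phase came out 1.4 kcal/mol too low, which counts as a hit.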